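Look at the starting structure with me: `N/[C:1](=[NH+:3]/[CH3:8])[C@@H:7](O)[O-:9]`. What do you see? C1 carries an amino group, is drawn with a double bond to the positively charged N3, and is joined to C7. N3 holds a hydrogen and the carbon C8. C7 bears a hydroxyl group and the negatively charged O9. Now look at what comes out: `[H]/[N:3]=[C:1](/N)[CH:7](O)[O:9][CH3:8]`. Where has C8 gone? It sits on O9, and N3 keeps only its hydrogen and its double bond to C1. So C8-O9 forms and C8-N3 breaks, and both formal charges are gone in the drawing of the product. Trace the atoms that take part: C8, N3, C1, C7, O9. At the transition state the reacting atoms form a ring of five atoms.

You want numbers for that saddle point before you work on the case itself. Where can you borrow them? From a set of related reactions.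

What makes these reactions one class: C8-O9 forms, C8-N3 breaks, and C1-N3 and C7-O9 change their bond order; one reactant molecule; the RGD1 data set, computed anew at B3LYP-D3(BJ)/def2-SVP. Nothing else is shared by rule. The numbers of the class are counted over the 47 reactions of this class from the RGD1 data set that we have computed anew, each with a path of our own that joins its two ends.

Start with geometry. How long is the new bond at those saddle points? The card has a median C8-O9 length of 1.71 Å at the transition states of the class. And the bond that is given up? Its spread is marked by a 10th-percentile C8-N3 length of 1.53 Å and a 90th-percentile C8-N3 length of 1.99 Å. Carry these over to our molecule and see what you get. For the bond to oxygen, the class card's estimate of 1.71 Å for C8-O9 at the transition state, made without this reaction, came out 0.53 Å too short. For the bond to nitrogen, the class card's estimate of 1.59 Å for C8-N3 at the transition state, made without this reaction, came out 0.58 Å too short. The optimised saddle point of this reaction itself has C8-O9 at 2.24 Å and C8-N3 at 2.17 Å at the transition state.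

Which of the two bonds has travelled further by then? To speak of that you need a yardstick: the bond orders are of Wiberg's kind, in the IAO basis, at B3LYP-D3(BJ)/def2-SVP. With it in hand, at the transition state, C8-N3 is further along than C8-O9. And where along the path does the saddle point lie? The calculation finds that this is a central transition state.

Now the energies, and a convention to begin with: energies are given in electronic energy at ωB97M-V/def2-TZVP//B3LYP-D3(BJ)/def2-SVP in the gas phase, unless something else is named, and a barrier is counted from the minimum at the reactant end of the path. What is the anchor? It is a median barrier of the class of 27.2 kcal/mol in electronic energy above the minimum at the reactant end of the path. Beside it stands a median reaction energy of the class of -24.0 kcal/mol in electronic energy. How did the card do for our reaction? Here is the answer: the class card's estimate of 26.9 kcal/mol for the barrier in electronic energy above the minimum at the reactant end of the path at ωB97M-V/def2-TZVP//B3LYP-D3(BJ)/def2-SVP in the gas phase, made without this reaction, came out 41.2 kcal/mol too low. How good is such a card over its own set? Its record is a mean absolute error of 8.0 kcal/mol for the card's own estimate of the barrier in electronic energy (the median of the other members), each member left out in turn. In counts, for 15% of the members the left-out estimate lies within two kcal/mol of the calculated barrier. What, then, does this reaction's own path cost? The computed path has a barrier of 68.1 kcal/mol in electronic energy above the minimum at the reactant end of the path at ωB97M-V/def2-TZVP//B3LYP-D3(BJ)/def2-SVP in the gas phase. And where does it end? Its two ends give a reaction energy of -14.3 kcal/mol in electronic energy between the minima at the two ends of the path at ωB97M-V/def2-TZVP//B3LYP-D3(BJ)/def2-SVP in the gas phase.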